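`COC(=O)[C@@:1]12[C@](C)(S(C)(=O)=O)C[C@@H:2]([CH:8]=[N:4]1)[N:9]=[N:5]2`

The bicyclic reactant has two bridgehead carbons. C1 carries the methyl ester group and is bonded to N4, to N5 and to a neighbouring quaternary carbon, which holds a methyl group and a methylsulfonyl group. C2 carries one hydrogen and is bonded to N9, to C8 and to a methylene group that links back to that quaternary carbon. Three bridges of two atoms each join C1 and C2: N5 and N9 with a double bond between them, N4 and C8 with a double bond between them, and the two saturated carbons. The reaction as drawn is `COC(=O)[C@@:1]12[C@](C)(S(C)(=O)=O)C[C@@H:2]([CH:8]=[N:4]1)[N:9]=[N:5]2>>COC(=O)[C:1]1=[N:4][CH:8]=[CH:2]C[C@@]1(C)S(C)(=O)=O.[N:9]#[N:5]`.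

As drawn, from left to right, this step is a retro-Diels-Alder loss of dinitrogen from the bicyclic adduct of an azine and an alkene.

Which bonds have to change? C1-N5 breaks and N9-C2 breaks. N5 and N9 leave as dinitrogen, and N5-N9 rises to a triple bond. In the remaining six-membered ring, C1-N4 rises to a double bond, C8-N4 drops to a single bond and C2-C8 rises to a double bond.

Where was this saddle point found? It and the minima on both sides were optimised at B3LYP-D3(BJ)/def2-SVP in the gas phase, and every other level here is a single point on those geometries. How high is the barrier at the geometry's own level, and what do the other two levels give for this step?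

Unless something else is named, an energy here is an electronic energy at B3LYP-D3(BJ)/def2-SVP in the gas phase, and a barrier is counted from the reactant at its lowest located minimum. The calculation gives the step an 8.6 kcal/mol barrier in electronic energy above the reactant at its lowest located minimum at B3LYP-D3(BJ)/def2-SVP in the gas phase. Turning to the first of the other two levels, the same saddle point has a 12.1 kcal/mol barrier in electronic energy above the reactant at its lowest located minimum at PBE0-D3(BJ)/def2-SVP//B3LYP-D3(BJ)/def2-SVP in the gas phase. The remaining level assigns it an 11.6 kcal/mol barrier in electronic energy above the reactant at its lowest located minimum at ωB97X-D/6-311+G(d,p)//B3LYP-D3(BJ)/def2-SVP in the gas phase.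

What separates the two sides of the step once the ring and dinitrogen have parted? The optimised structures come out with a -34.0 kcal/mol reaction energy in electronic energy between the separate, relaxed molecules of the two sides at B3LYP-D3(BJ)/def2-SVP in the gas phase. The first single point yields a -25.6 kcal/mol reaction energy in electronic energy between the separate, relaxed molecules of the two sides at PBE0-D3(BJ)/def2-SVP//B3LYP-D3(BJ)/def2-SVP in the gas phase. For the remaining level, the figure is a -36.1 kcal/mol reaction energy in electronic energy between the separate, relaxed molecules of the two sides at ωB97X-D/6-311+G(d,p)//B3LYP-D3(BJ)/def2-SVP in the gas phase.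

How far does the barrier at each single-point level stand from the one at the geometry's own level? Taking the levels in the same order, in electronic energy in the gas phase, the change from B3LYP-D3(BJ)/def2-SVP to PBE0-D3(BJ)/def2-SVP//B3LYP-D3(BJ)/def2-SVP raises the barrier, counted from the reactant at its lowest located minimum, by 3.5 kcal/mol. For the remaining level, in electronic energy in the gas phase, the change from B3LYP-D3(BJ)/def2-SVP to ωB97X-D/6-311+G(d,p)//B3LYP-D3(BJ)/def2-SVP raises the barrier, counted from the reactant at its lowest located minimum, by 2.9 kcal/mol.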